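What sits around the bonds in question? The reactant `CC(=O)OC[C:2]1=[C:7](C#N)[C:8](=[O:6])[C:9](=[O:5])[O:1]1` is a five-membered ring with one oxygen atom in it. In the ring, C2 bears an acetoxymethyl group and C7 bears a cyano group, and these two carbons are joined by a double bond. C8 and C9 stand side by side, and each carries a carbonyl oxygen, O6 on C8 and O5 on C9. O1 closes the ring between C9 and C2.

What does the drawing change? The step reads `CC(=O)OC[C:2]1=[C:7](C#N)[C:8](=[O:6])[C:9](=[O:5])[O:1]1>>CC(=O)OC[C:2]([C:7](C#N)=[C:8]=[O:6])=[O:1].[C-:9]#[O+:5]`. The step drawn here, read from left to right, is a loss of carbon monoxide from a furan-2,3-dione to an alpha-oxoketene. Two bonds break, O1-C9 and C9-C8, and C9 departs with O5 as carbon monoxide. In the remaining chain, O1-C2 rises to a double bond, C8-C7 rises to a double bond, and C7-C2 drops to a single bond.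

What would one expect from these structures alone? The forecaster reasoned that breaking two sigma bonds in one motion would cost energy. It expected the forming carbon-oxygen triple bond and the new pi bonds to pay back part of that cost at the saddle point. The forecaster argued that the cyano group on C7 should help the fragment left behind and lower the barrier. For the reaction energy the forecaster reasoned that two sigma bonds would be traded for pi bonds. It expected the step to be mildly uphill in electronic energy.

How high is the saddle point? What follows is electronic energy at ωB97M-V/def2-TZVP on geometries from B3LYP-D3(BJ)/def2-SVP in the gas phase, with each barrier counted from the reactant at its lowest located minimum, wherever nothing else is named. The calculation gives a barrier of 26.5 kcal/mol at ωB97M-V/def2-TZVP//B3LYP-D3(BJ)/def2-SVP in the gas phase, in electronic energy, above the reactant at its lowest located minimum. As for the height of this climb, the blind forecast of 32.0 kcal/mol for the barrier in electronic energy above the reactant at its lowest located minimum at ωB97M-V/def2-TZVP//B3LYP-D3(BJ)/def2-SVP in the gas phase lies 5.5 kcal/mol over the calculated value.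

From where else can the count start? A second starting point lies on the path itself, and from there the saddle point stands at a barrier of 26.5 kcal/mol at ωB97M-V/def2-TZVP//B3LYP-D3(BJ)/def2-SVP in the gas phase, in electronic energy, above the minimum at the reactant end of the path.

What happens when functional and basis set change? Level after level on the same structures (the saddle point and the minima on both sides, from B3LYP-D3(BJ)/def2-SVP), the barrier in electronic energy above the reactant at its lowest located minimum in the gas phase reads 27.7 kcal/mol at B3LYP-D3(BJ)/def2-SVP, 24.3 kcal/mol at B3LYP-D3(BJ)/def2-TZVP, 34.7 kcal/mol at PBE0-D3(BJ)/def2-SVP, 32.3 kcal/mol at PBE0-D3(BJ)/def2-TZVP and 26.5 kcal/mol at ωB97M-V/def2-TZVP. Three shifts come from the same comparison. First, set against B3LYP-D3(BJ)/def2-SVP, B3LYP-D3(BJ)/def2-TZVP//B3LYP-D3(BJ)/def2-SVP lowers the barrier, counted from the reactant at its lowest located minimum, by 3.4 kcal/mol; both barriers are in electronic energy in the gas phase. Second, set against B3LYP-D3(BJ)/def2-SVP, PBE0-D3(BJ)/def2-SVP//B3LYP-D3(BJ)/def2-SVP raises the barrier, counted from the reactant at its lowest located minimum, by 7.0 kcal/mol; both barriers are in electronic energy in the gas phase. Third, set against B3LYP-D3(BJ)/def2-SVP, PBE0-D3(BJ)/def2-TZVP//B3LYP-D3(BJ)/def2-SVP raises the barrier, counted from the reactant at its lowest located minimum, by 4.6 kcal/mol; both barriers are in electronic energy in the gas phase.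

The last question about the climb is what a surrounding continuum does to it. For one solvent, going from the gas phase to a conductor-like polarizable continuum model of toluene at B3LYP-D3(BJ)/def2-SVP, in electronic energy, raises the barrier, counted from the reactant at its lowest located minimum, by 1.3 kcal/mol. With the second model of that solvent, going from the gas phase to the SMD (solvation model based on density) continuum model of toluene at B3LYP-D3(BJ)/def2-SVP, in electronic energy, raises the barrier, counted from the reactant at its lowest located minimum, by 2.6 kcal/mol. For the other solvent, going from the gas phase to a conductor-like polarizable continuum model of acetonitrile at B3LYP-D3(BJ)/def2-SVP, in electronic energy, raises the barrier, counted from the reactant at its lowest located minimum, by 2.5 kcal/mol. With its second model, going from the gas phase to the SMD (solvation model based on density) continuum model of acetonitrile at B3LYP-D3(BJ)/def2-SVP, in electronic energy, raises the barrier, counted from the reactant at its lowest located minimum, by 4.1 kcal/mol.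

Where does the step lead? The step has an 11.4 kcal/mol reaction energy at ωB97M-V/def2-TZVP//B3LYP-D3(BJ)/def2-SVP in the gas phase, in electronic energy, between the minima at the two ends of the path. It also has a 17.9 kcal/mol reaction energy at B3LYP-D3(BJ)/def2-SVP in the gas phase, in electronic energy, between the minima at the two ends of the path. The calculation adds a 15.9 kcal/mol reaction energy at ωB97M-V/def2-TZVP//B3LYP-D3(BJ)/def2-SVP in the gas phase, in electronic energy, between the separate, relaxed molecules of the two sides. The blind forecast of 8.0 kcal/mol for the reaction energy in electronic energy between the separate, relaxed molecules of the two sides at ωB97M-V/def2-TZVP//B3LYP-D3(BJ)/def2-SVP in the gas phase lies 7.9 kcal/mol under the calculated value.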